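What the forecaster could see were the structures, the bonds that change, the level, the medium and the question; no number of the calculation was in its view. The step drawn here, read from left to right, is a transfer of two hydrogens from an amine borane to a carbonyl group. Partner A is `[BH3-:4][NH3+:3]`, which bears H3, N3, B4 and H4, and partner B is `C[C:5](=[O:1])c1cccc(C(F)(F)F)c1`, which bears O1 and C5.

In partner A, N3 and B4 are bonded to each other, N3 carries H3 and B4 carries H4. In partner B, C5 is double-bonded to O1 and also carries a methyl group and an aryl ring, and that ring bears a trifluoromethyl group at the meta position. As drawn, H3-N3 and B4-H4 break while H3-O1 and H4-C5 form, so both hydrogens leave partner A and arrive on partner B. C5-O1 drops to a single bond.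

The forecaster reasoned that conjugation with the aryl ring would make C5 somewhat less eager to accept hydride. The trifluoromethyl group should pull electron density out of the ring inductively, and it should raise the electrophilicity of C5. The methyl group on C5 was expected to counteract this slightly as a mild donor. The forecaster concluded that the carbonyl would be a reasonably good hydride acceptor. The forecaster inferred a figure for the barrier above the complex of the two partners from this net effect.

The forecaster thought the boron-hydrogen bond the weaker and more polarizable of the two donor bonds. It reasoned that the hydride motion would be the more advanced one, and that the proton transfer to oxygen would trail. The forecaster expected B4-H4 to be stretched from its normal length, and the forming H4-C5 should still be long. The forecaster pictured the hydride roughly midway between its two atoms with the proton transfer only partly begun. It concluded that the transition state would sit centrally along the path.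

The calculated path comes next, beginning with the height of the step. Energies are given in electronic energy at ωB97M-V/def2-TZVP//B3LYP-D3(BJ)/def2-SVP in the gas phase, unless something else is named, and a barrier is counted from the complex of the two partners. On the geometries optimised at B3LYP-D3(BJ)/def2-SVP, the saddle point's and those of the minima on both sides, the barrier in electronic energy above the complex of the two partners in the gas phase comes to 15.0 kcal/mol at B3LYP-D3(BJ)/def2-SVP, 17.8 kcal/mol at B3LYP-D3(BJ)/6-31G(d), 15.8 kcal/mol at B3LYP-D3(BJ)/def2-TZVP, 14.9 kcal/mol at M06-2X/def2-TZVP and 17.5 kcal/mol at ωB97M-V/def2-TZVP. The blind forecast of 22.0 kcal/mol for the barrier in electronic energy above the complex of the two partners at ωB97M-V/def2-TZVP//B3LYP-D3(BJ)/def2-SVP in the gas phase lies 4.5 kcal/mol over the calculated value. The path has a single stage, with a reaction energy of -14.3 kcal/mol in electronic energy between the minima at the two ends of the path at ωB97M-V/def2-TZVP//B3LYP-D3(BJ)/def2-SVP in the gas phase.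

The geometry of the saddle point is the next matter, and the boron side opens it, with B4-H4 measuring 1.23 Å at the reactant end of the path against B4-H4 measuring 1.36 Å at the transition state. The forecast of 1.38 Å for B4-H4 is 0.02 Å longer than the calculated value and counts as a hit. The carbon side has H4-C5 measuring 1.11 Å at the product end of the path against H4-C5 measuring 1.40 Å at the transition state. The forecast of 1.50 Å for H4-C5 is 0.10 Å longer than the calculated value and counts as a hit. The second hydrogen sits between nitrogen and oxygen, and the nitrogen side has H3-N3 measuring 1.04 Å at the reactant end of the path against H3-N3 measuring 1.17 Å at the transition state. The oxygen side has H3-O1 measuring 0.97 Å at the product end of the path against H3-O1 measuring 1.32 Å at the transition state.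

The electronic structure of the saddle point comes after the geometry. By bond order is meant the Wiberg bond order in the IAO basis, by charge the IAO charge, at B3LYP-D3(BJ)/def2-SVP. Around H4 the optimised structure has B4-H4 with a bond order of 0.52 at the transition state and H4-C5 with a bond order of 0.41. Around H3 it has H3-N3 with a bond order of 0.57 and H3-O1 with a bond order of 0.32. Between the heavy atoms stand C5-O1 with a bond order of 1.33 and B4-N3 with a bond order of 0.93.

Charge moves between the partners as well: partner A has given up 0.26 e of charge at the transition state, and partner B has taken up 0.26 e of charge at the transition state. The carbonyl oxygen has a charge of -0.42 e on O1 at the reactant end of the path against a charge of -0.55 e on O1 at the transition state. The boron atom has a charge of -0.36 e on B4 at the reactant end of the path against a charge of -0.17 e on B4 at the transition state.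

Progress along each bond remains to be read. B4-H4 has made 47% of its change in bond order, and H4-C5 has made 44% of its change in bond order. B4-H4 and H4-C5 are about equally far along at the transition state. H3-N3 has made 32% of its change in bond order at the transition state, and H3-O1 has made 33% of its change in bond order. At the transition state, H3-O1 and H3-N3 are about equally far along. On average the four forming and breaking bonds stand at 39% of their change in bond order at the transition state. The blind forecast that the transition state would be central does not hold: the saddle point is early.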